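In `C[C:4]1(C)[C:8](=O)[CH2:5][CH2:3]1>>C[C:4](C)=[CH2:3].O=[C:8]=[CH2:5]`, C4-C8 and C3-C5 have to break and C4-C3 and C5-C8 have to become double bonds: how far is the barrier of such a step corrected, and what margin do I keep on a further step of its class?

The class of this step gathers steps that start from one molecule, drawn from two public data sets and recomputed at one level, in each of which, as here, two carbon-carbon bonds break and two carbon-carbon single bonds become double bonds. Of a structure only the changing bonds, and which of them have an atom in common, decide on membership; 10 non-hydrogen atoms is the largest member's size.

Let us take the drawing patiently, starting with the reactant. It is a cyclobutanone, a ring of four carbons that runs C4, C8, C5, C3 and closes back on C4. C8 is the carbonyl carbon and bears the oxygen. C4 bears two methyl groups and no hydrogen, while C5 and C3 are methylene carbons, each with two hydrogens. C4-C8 breaks, which parts the carbonyl carbon from the carbon with the methyl groups. C3-C5 breaks on the opposite edge of the ring, between the two methylene carbons. These two bonds have no atom in common. C4-C3 rises to a double bond, and C5-C8 rises to a double bond. At the saddle point the reacting atoms C3, C4, C5 and C8 form a ring of four atoms. One molecule gives two, and neither product has a ring. In isobutene, C4 keeps its two methyl groups and now bears a double bond to C3. In ketene, C8 now bears double bonds to both the oxygen and C5.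

Measured from the minimum at the reactant end of the path, the two barriers share one level, B3LYP-D3(BJ)/def2-SVP, which also gave geometries and harmonic frequencies; the gas counts as ideal, 1 atm, 298.15 K; in this class one molecule passes through the saddle point. Zero-point energy, thermal enthalpy and entropy all change on the way up; the first two changes, and minus the temperature times the third, make the electronic barrier a free energy of activation. This step's barrier is 52.5 kcal/mol in electronic energy and 50.6 kcal/mol in free energy: a correction of -1.9 kcal/mol. 63 of this class's steps give a median correction of -3.3 kcal/mol; their middle four fifths span -5.0 kcal/mol to -1.7 kcal/mol; the step told here lies inside that range. With 3.3 kcal/mol taken off, the electronic barrier met the barrier in free energy within 1.7 kcal/mol in at least four of five counted steps; the same serves for a further step of the class. 52.5 kcal/mol less 3.3 kcal/mol leaves 49.2 kcal/mol; computed: 50.6 kcal/mol; the gap, 1.4 kcal/mol, lies inside the margin.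

How often such an estimate holds was counted on some computed cases of the class; for further cases it may hold less often.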